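What changes between the two sides of this step, atom by atom, and what number goes with it?

Let us take it from the drawing, group by group: `CC(C)[C@:9]1(C)[C:6](C)=[CH:3][C:1]1=O>>CC(C)/[C:9](C)=[C:6](\C)[CH:3]=[C:1]=O`.

As drawn, from left to right, this step is an electrocyclic ring opening of a cyclobutenone to a vinylketene.

On the left stands a ketone whose carbonyl carbon belongs to a four-membered ring. C1 is that carbonyl carbon. C9, bonded to it, carries a methyl group and an isopropyl group and is drawn as a stereocentre. C6 carries a methyl group, C3 carries one hydrogen, and these two atoms share the double bond of the ring.

On the right stands one open chain, which runs from C9 through C6 and C3 to C1 and ends at the oxygen. The ring is gone, and the one bond that breaks is C1-C9, between the carbonyl carbon and the carbon with the methyl and isopropyl groups. The drawing shows no new bond between atoms that were apart on the left. The double bonds are placed differently instead. C3-C6 drops to a single bond. C6-C9 rises to a double bond, and C9 is drawn as a stereocentre no longer. C1-C3 rises to a double bond as well, and C1 now has two double bonds, one to C3 and one to the oxygen.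

Each reaction energy is the difference between the reactant and the product, each at its lowest located minimum: what the product side has, less what the reactant side has; throughout this class one molecule becomes another; the geometries, the harmonic frequencies and the energies all come from one level, B3LYP-D3(BJ)/def2-SVP in the gas phase; free energies are for ideal gases at 298.15 K, each species at 1 atm. This step has an electronic reaction energy of 1.8 kcal/mol; in free energy it stands at -0.9 kcal/mol: a correction of -2.7 kcal/mol. Of this correction -0.3 kcal/mol is zero-point energy and thermal enthalpy and -2.4 kcal/mol the entropy term. Across all classes, over 14,077 computed steps in which one molecule becomes another (none larger than 26 non-hydrogen atoms), around a median of 0.0 kcal/mol, four in five of the corrections lie from -1.7 kcal/mol to +2.8 kcal/mol; so a step of no known class is estimated by its electronic reaction energy unchanged, with 2.8 kcal/mol as the margin. In this one class 919 steps are counted: median correction -1.8 kcal/mol, four fifths of them between -2.7 kcal/mol and -0.9 kcal/mol; this step's own correction lies at the lower end of that range. For a further step of the class: take 1.8 kcal/mol off its electronic reaction energy to obtain the one in free energy; margin 0.9 kcal/mol, that range's farthest reach from its median; such a margin covers the correction alone and says nothing of how accurate either reaction energy is. Worked on this step, the rule by the count of molecules keeps 1.8 kcal/mol; computed: -0.9 kcal/mol; 2.7 kcal/mol apart, inside the count's margin of 2.8 kcal/mol. With the class known, 1.8 kcal/mol less 1.8 kcal/mol comes to 0.0 kcal/mol, which leaves 0.9 kcal/mol to the computed -0.9 kcal/mol, inside the class's margin of 0.9 kcal/mol; here the class's rule comes nearer.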